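Let us read the reactant `C/[CH:3]=[CH:8]\N[O:5][CH:6]=O` atom by atom, as you see it drawn. C3 carries a methyl group and is joined by a double bond to C8. C8 carries the nitrogen, the nitrogen carries O5, and O5 carries the formyl carbon C6 with its own carbonyl oxygen. Now look at the product `C[C@H:3]([CH:6]=O)[C@H:8]1N[O:5]1`. Where has the formyl group gone? It sits on C3, beside the methyl group. And O5? It is bonded to C8 while it keeps its bond to nitrogen, so a ring of three atoms is closed in the product: C8, the nitrogen and O5.

Which bonds does that take? C6-C3 forms and C8-O5 forms. C6-O5 breaks. C8-C3 drops to a single bond. Four atoms share this work, namely C3, C8, O5 and C6, and at the saddle point these reacting atoms form a ring of four atoms.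

What is left open by the drawing? How high is the barrier for moving a formyl group from oxygen to carbon in this way, and how does the number depend on the level that is asked? Before any energy you need the convention: the level is B3LYP-D3(BJ)/def2-SVP in the gas phase and the energies are given in electronic energy, unless something else is named; a barrier is counted from the minimum at the reactant end of the path.

Take the geometry's own level as the starting point. For the climb to the saddle point the calculation finds a barrier in electronic energy above the minimum at the reactant end of the path at B3LYP-D3(BJ)/def2-SVP in the gas phase that comes to 69.7 kcal/mol. Across the whole step it yields a 21.4 kcal/mol reaction energy in electronic energy between the minima at the two ends of the path at B3LYP-D3(BJ)/def2-SVP in the gas phase.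

What do you get on these structures when the level is named without its dispersion term? The single points give a barrier in electronic energy above the minimum at the reactant end of the path at B3LYP/def2-SVP//B3LYP-D3(BJ)/def2-SVP in the gas phase that comes to 71.2 kcal/mol. As for the shift, in electronic energy in the gas phase, the change from B3LYP-D3(BJ)/def2-SVP to B3LYP/def2-SVP//B3LYP-D3(BJ)/def2-SVP raises the barrier, counted from the minimum at the reactant end of the path, by 1.5 kcal/mol. The two end minima are then separated by a 22.6 kcal/mol reaction energy in electronic energy between the minima at the two ends of the path at B3LYP/def2-SVP//B3LYP-D3(BJ)/def2-SVP in the gas phase.

And the remaining level, which differs in name and in basis set alike? Here the computed result is a barrier in electronic energy above the minimum at the reactant end of the path at M06-2X/def2-TZVP//B3LYP-D3(BJ)/def2-SVP in the gas phase that comes to 71.7 kcal/mol. For the step as a whole you have a 16.0 kcal/mol reaction energy in electronic energy between the minima at the two ends of the path at M06-2X/def2-TZVP//B3LYP-D3(BJ)/def2-SVP in the gas phase. Set against the starting point, in electronic energy in the gas phase, the change from B3LYP-D3(BJ)/def2-SVP to M06-2X/def2-TZVP//B3LYP-D3(BJ)/def2-SVP raises the barrier, counted from the minimum at the reactant end of the path, by 2.0 kcal/mol.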